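`C[C:1]1(C)[N:8]=[N:6][C:4](CC(F)(F)F)(CC(F)(F)F)[S:2]1`

Look at the ring first. It has five members: one sulfur, two nitrogens and two carbons. C1 carries two methyl groups, and C4 carries two trifluoroethyl groups. C1 is bonded to S2 and N8, C4 is bonded to S2 and N6, and N6 is doubly bonded to N8. Drawn with its labels, the step is `C[C:1]1(C)[N:8]=[N:6][C:4](CC(F)(F)F)(CC(F)(F)F)[S:2]1>>C[C:1](C)=[S+:2][C-:4](CC(F)(F)F)CC(F)(F)F.[N:8]#[N:6]`. Bonds C1-N8 and N6-C4 break, and dinitrogen leaves. The drawn product has a double bond between C1 and S2, a positive charge on S2 and a negative charge on C4.

The step drawn here, read from left to right, is a loss of dinitrogen from a 2,5-dihydro-1,3,4-thiadiazole to a reactive thiocarbonyl ylide, which goes on to a thiirane in the Barton-Kellogg olefination.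

From these structures one would expect the methyl groups to stabilise positive character on C1. The trifluoroethyl groups should likewise stabilise negative charge on C4. The forecaster reasoned that this match should lower the barrier. It expected the new nitrogen-nitrogen triple bond to bring a very large gain. The forecaster judged that the charge-separated ylide should offset part of that gain. It expected the step to release energy, though less than if an alkene formed.

Now to the height of the climb: unless something else is named, an energy here is an electronic energy at ωB97M-V/def2-TZVP on geometries from B3LYP-D3(BJ)/def2-SVP in the gas phase, and a barrier is counted from the reactant at its lowest located minimum. The calculation finds a 32.4 kcal/mol barrier in electronic energy above the reactant at its lowest located minimum at ωB97M-V/def2-TZVP//B3LYP-D3(BJ)/def2-SVP in the gas phase. The blind forecast of 27.0 kcal/mol for the barrier in electronic energy above the reactant at its lowest located minimum at ωB97M-V/def2-TZVP//B3LYP-D3(BJ)/def2-SVP in the gas phase was 5.4 kcal/mol too low.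

Counting from a second starting point gives a 31.8 kcal/mol barrier in electronic energy above the minimum at the reactant end of the path at ωB97M-V/def2-TZVP//B3LYP-D3(BJ)/def2-SVP in the gas phase.

Next comes the choice of method. On the geometries optimised at B3LYP-D3(BJ)/def2-SVP, the saddle point's and those of the minima on both sides, the barrier in electronic energy above the reactant at its lowest located minimum in the gas phase comes to 27.9 kcal/mol at B3LYP-D3(BJ)/def2-SVP, 23.4 kcal/mol at B3LYP-D3(BJ)/def2-TZVP, 29.6 kcal/mol at PBE0-D3(BJ)/def2-TZVP, 36.2 kcal/mol at ωB97X-D/def2-SVP and 32.4 kcal/mol at ωB97M-V/def2-TZVP. Each method can now be set against the one that made the geometries. Going from B3LYP-D3(BJ)/def2-SVP to B3LYP-D3(BJ)/def2-TZVP//B3LYP-D3(BJ)/def2-SVP, in electronic energy in the gas phase, lowers the barrier, counted from the reactant at its lowest located minimum, by 4.5 kcal/mol, while going from B3LYP-D3(BJ)/def2-SVP to PBE0-D3(BJ)/def2-TZVP//B3LYP-D3(BJ)/def2-SVP, in electronic energy in the gas phase, raises the barrier, counted from the reactant at its lowest located minimum, by 1.7 kcal/mol. Going from B3LYP-D3(BJ)/def2-SVP to ωB97X-D/def2-SVP//B3LYP-D3(BJ)/def2-SVP, in electronic energy in the gas phase, raises the barrier, counted from the reactant at its lowest located minimum, by 8.3 kcal/mol.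

Last comes the surrounding medium. Going from the gas phase to the SMD (solvation model based on density) continuum model of acetonitrile at B3LYP-D3(BJ)/def2-SVP, in electronic energy, raises the barrier, counted from the reactant at its lowest located minimum, by 1.4 kcal/mol. Going from the gas phase to a conductor-like polarizable continuum model of toluene at B3LYP-D3(BJ)/def2-SVP, in electronic energy, moves the barrier, counted from the reactant at its lowest located minimum, by 0.6 kcal/mol, which counts as about the same. Going from the gas phase to the SMD (solvation model based on density) continuum model of toluene at B3LYP-D3(BJ)/def2-SVP, in electronic energy, moves the barrier, counted from the reactant at its lowest located minimum, by 0.8 kcal/mol, which counts as about the same.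

Where does the step end? The path shows a reaction energy in electronic energy between the minima at the two ends of the path at B3LYP-D3(BJ)/def2-SVP in the gas phase that comes to 6.7 kcal/mol. It also shows a reaction energy in electronic energy between the minima at the two ends of the path at ωB97M-V/def2-TZVP//B3LYP-D3(BJ)/def2-SVP in the gas phase that comes to 4.3 kcal/mol. The separate molecules give a reaction energy in electronic energy between the separate, relaxed molecules of the two sides at ωB97M-V/def2-TZVP//B3LYP-D3(BJ)/def2-SVP in the gas phase that comes to 7.1 kcal/mol. The blind forecast of -18.0 kcal/mol for the reaction energy in electronic energy between the separate, relaxed molecules of the two sides at ωB97M-V/def2-TZVP//B3LYP-D3(BJ)/def2-SVP in the gas phase was 25.1 kcal/mol too low.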